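Both esters carry the same reacting core, and the drawn structures show where they part. In `COC(=O)c1ccc([CH2:7][CH2:3][O:9][CH:8]=[O:6])cc1>>COC(=O)c1ccc([CH:7]=[CH2:3])cc1.[O:9]=[CH:8][OH:6]` the formate oxygen O9 sits on the methylene carbon C3, and C3 is bonded to C7, which bears H7 and the 4-(methoxycarbonyl)phenyl ring. The partner `CCC[CH2:7][CH2:3][O:9][CH:8]=[O:6]` has the same formate and the same C3 and C7, with a propyl chain on C7 in place of the ring. As drawn, H7-O6 forms, H7-C7 and C3-O9 break, C7-C3 and C8-O9 rise to double bonds, and C8-O6 drops to a single bond. The reacting atoms form a ring of six atoms at the transition state. The group that varies stands directly on C7, an atom that loses its bond to H7, and the ring's methoxycarbonyl group stands para to the carbon chain.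

From these structures alone the forecaster expected the aryl ring to matter in two ways. It reasoned that the forming C7-C3 double bond would be conjugated with the ring, and that a propyl chain would give only weak stabilisation. It reasoned that H7 would move with partial proton character and that the ring with its para ester group would make that hydrogen more acidic. The forecaster argued that the propyl group would do nothing of the kind. The forecaster expected the 4-(methoxycarbonyl)phenyl member to have the lower barrier. It judged that a concerted step with limited charge separation would keep the gap moderate.

Now the barriers. Barriers are counted from the reactant at its lowest located minimum; unless something else is named they are given in electronic energy, in the gas phase, at ωB97M-V/def2-TZVP//B3LYP-D3(BJ)/def2-SVP. The blind forecast that the 4-(methoxycarbonyl)phenyl member would have the lower barrier holds: the barrier in electronic energy above the reactant at its lowest located minimum at ωB97M-V/def2-TZVP//B3LYP-D3(BJ)/def2-SVP in the gas phase for the propyl member, 53.3 kcal/mol, is higher than that for the 4-(methoxycarbonyl)phenyl member, 49.8 kcal/mol. As for the size of the effect, the blind forecast of 3.0 kcal/mol for the gap by which the 4-(methoxycarbonyl)phenyl member would lie below the other, both barriers taken in electronic energy above the reactant at its lowest located minimum at ωB97M-V/def2-TZVP//B3LYP-D3(BJ)/def2-SVP in the gas phase, came out 0.5 kcal/mol too small, which counts as a hit. Read from one member to the other, the barrier in electronic energy above the reactant at its lowest located minimum at ωB97M-V/def2-TZVP//B3LYP-D3(BJ)/def2-SVP in the gas phase of the propyl member lies 3.5 kcal/mol above that of the 4-(methoxycarbonyl)phenyl member.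

What do the two transition states look like? By bond order is meant the Wiberg bond order in the IAO basis, at B3LYP-D3(BJ)/def2-SVP. The varied group stands on C7, and the bond to ask about next is H7-C7. H7-C7 at the transition state of the propyl member, 1.31 Å, is shorter than that bond at the transition state of the 4-(methoxycarbonyl)phenyl member, 1.37 Å. In bond order, the share of its change in bond order that H7-C7 has made at the transition state of the propyl member, 52%, is smaller than that at the transition state of the 4-(methoxycarbonyl)phenyl member, 58%.

The hydrogen leaving C7 goes to O6, the carbonyl oxygen of the formate. H7-O6 at the transition state of the propyl member, 1.33 Å, is longer than that bond at the transition state of the 4-(methoxycarbonyl)phenyl member, 1.25 Å, and the share of its change in bond order that H7-O6 has made at the transition state of the 4-(methoxycarbonyl)phenyl member, 52%, is larger than that at the transition state of the propyl member, 44%.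

The remaining breaking bond is C3-O9, on the carbon next to the varied group. C3-O9 at the transition state of the propyl member, 2.03 Å, is longer than that bond at the transition state of the 4-(methoxycarbonyl)phenyl member, 1.90 Å. On the same scale, the share of its change in bond order that C3-O9 has made at the transition state of the 4-(methoxycarbonyl)phenyl member, 52%, is smaller than that at the transition state of the propyl member, 61%. Comparing the two ends of the ring within one member, at the transition state of the 4-(methoxycarbonyl)phenyl member, C3-O9 and H7-O6 are about equally far along. For the position along the path, the transition state is central in both members.

The step ends in `C=Cc1ccc(C(=O)OC)cc1` or `C=CCCC`, each with formic acid, `O=CO`. The reaction energy in electronic energy between the separate, relaxed molecules of the two sides at ωB97M-V/def2-TZVP//B3LYP-D3(BJ)/def2-SVP in the gas phase for the 4-(methoxycarbonyl)phenyl member, 16.2 kcal/mol, is lower than that for the propyl member, 17.6 kcal/mol.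

Does the H7-O6 distance at the transition state go along with the barrier in this pair?

In this pair the lower barrier in electronic energy above the reactant at its lowest located minimum at ωB97M-V/def2-TZVP//B3LYP-D3(BJ)/def2-SVP in the gas phase goes with the shorter H7-O6 distance at the transition state.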